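`C/[C:1](=[CH:6]/[CH:3]=[N:4]/C(F)(F)F)[O:5][SiH:2](C)C`

The bonds to account for are N4-Si2, to be made, and O5-Si2, to be broken, in this reaction: `C/[C:1](=[CH:6]/[CH:3]=[N:4]/C(F)(F)F)[O:5][SiH:2](C)C>>C[C:1](/[CH:6]=[CH:3]\[N:4](C(F)(F)F)[SiH:2](C)C)=[O:5]`.

The step drawn here, read from left to right, is a 1,5-shift of a silyl group from oxygen to nitrogen.

What is the molecule on the left? It is an open chain of five atoms, O5, C1, C6, C3 and N4, with a silyl enol ether at one end and an imine at the other. C1 carries a methyl group and is double-bonded to C6. C6 and C3 each carry one hydrogen, and C3 is double-bonded to N4.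

What sits at the two ends of that chain? N4 carries a trifluoromethyl group. Si2, bonded to O5, carries one hydrogen and two methyl groups.

What is the molecule on the right? It is a methyl ketone with its carbonyl carbon at C1, and O5 has C1 as its one partner. N4 has three partners: C3, the trifluoromethyl carbon and Si2.

What becomes of the bonds along the chain? C1-O5 rises to a double bond, and C6-C1 drops to a single bond. C3-C6 rises to a double bond, and N4-C3 drops to a single bond.

One set of geometries, optimised at B3LYP-D3(BJ)/def2-SVP, serves both levels; the energies are electronic, in the gas phase; by reaction energy is meant the difference between the reactant and the product, each at its lowest located minimum. This step's reaction energy is 2.1 kcal/mol at B3LYP-D3(BJ)/def2-SVP and 4.0 kcal/mol at B3LYP-D3(BJ)/def2-TZVP; that is a shift of +1.9 kcal/mol. Within the class, over 38 counted steps, the median shift is +1.5 kcal/mol, with eight of ten between +1.1 kcal/mol and +2.2 kcal/mol; among those counted, this step lies inside that span. For a further step in this class, its reaction energy at B3LYP-D3(BJ)/def2-SVP plus 1.5 kcal/mol stands for the one at B3LYP-D3(BJ)/def2-TZVP, allowing 0.7 kcal/mol, as far as that span reaches from the median; what the margin covers is the shift's spread among the counted steps, not the error of either level. For this step the rule yields 2.1 kcal/mol plus 1.5 kcal/mol, that is 3.6 kcal/mol; the value computed at B3LYP-D3(BJ)/def2-TZVP is 4.0 kcal/mol; the two values lie 0.4 kcal/mol apart, inside the margin; without the median shift the two values lie 1.9 kcal/mol apart.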